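The formyl member: `C[C@H]1[C@H](C=O)[C@@H:7]2[CH:6]=[N:8][C@@:4]1(C)[N:5]=[N:1]2>>C[C@H]1[C@H](C=O)[CH:7]=[CH:6][N:8]=[C:4]1C.[N:1]#[N:5]`. The ethoxycarbonyl member: `CCOC(=O)[C@@H]1[C@@H](C)[C@:4]2(C)[N:8]=[CH:6][C@H:7]1[N:1]=[N:5]2>>CCOC(=O)[C@@H]1[C@@H](C)[C:4](C)=[N:8][CH:6]=[CH:7]1.[N:1]#[N:5]`. Taken from left to right as drawn, each of the two reactions is a retro-Diels-Alder loss of dinitrogen from the bridged adduct of an azine and an alkene or allene.

The single change between the two reactions is one group: the formyl member bears a formyl group on the ring carbon where the ethoxycarbonyl member bears an ethoxycarbonyl group. The left-hand side of each reaction is one bicyclic molecule. Its bridgeheads are C4 and C7, and three two-atom bridges join them: N5 and N1, linked by a double bond; N8 and C6, linked by a double bond; and two unlabelled ring carbons, linked by a single bond. The right-hand side of each reaction is two molecules: dinitrogen, made of N1 and N5, and a six-membered ring of C4, N8, C6, C7 and the two unlabelled carbons. Two bonds of the left-hand side are gone on the right: C4-N5 and N1-C7. The right-hand side has double bonds at C4-N8 and C7-C6 and a triple bond at N5-N1, and C6-N8 is a single bond there. On the left-hand side of both members, the changed group stands on the unlabelled ring carbon bonded to C7, next to an atom whose bonds change. On the right-hand side it stands on the same carbon, next to C7, which is now one end of the C7-C6 double bond.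

Lower means further towards the negative; at 1.0 kcal/mol or less apart, two reaction energies are too close to call; either member's reaction energy is a difference between the separate, relaxed molecules of the two sides: right-hand side less left-hand side; the four numbers rest on the structures optimised at B3LYP-D3(BJ)/def2-SVP, on which the harmonic frequencies are computed at the same level; the level B3LYP-D3(BJ)/def2-SVP and the gas phase are common to the four reaction energies; zero-point correction means adding, for each molecule, the energy that its harmonic vibrations keep at absolute zero. For the reaction energy in electronic energy the calculation returns -33.2 kcal/mol for the formyl member and -31.5 kcal/mol for the ethoxycarbonyl member; the formyl member's reaction energy is the lower of the two, by 1.7 kcal/mol. The formyl member's reaction energy in the zero-point-corrected energy amounts to -37.1 kcal/mol, the ethoxycarbonyl member's to -35.5 kcal/mol; the difference comes to 1.6 kcal/mol, and the lower value belongs to the formyl member. Subtracting the formyl member's reaction energy from the ethoxycarbonyl member's gives the energy of a formal exchange: the ethoxycarbonyl member's reaction forwards, the formyl member's backwards. The shifts from electronic energy to the zero-point-corrected energy are -3.9 kcal/mol (the formyl member) and -4.0 kcal/mol (the ethoxycarbonyl member); the difference was +1.7 kcal/mol and becomes +1.6 kcal/mol: a change of 0.1 kcal/mol. For this class the count runs over 416 pairs, which draw on 385 reactions: a reaction energy shifts by 4.1 kcal/mol in the median, a difference by 0.1 kcal/mol (sizes only); eight in ten differences change by 0.2 kcal/mol at most; a lower member can be named in electronic energy in 191 pairs: in the zero-point-corrected energy the same member is lower in 183, the other in none, and the call is too close in 8; the pairs counted for the class include this pair. If a further pair from the class is to be judged, take the difference as it stands in electronic energy and use that value in the zero-point-corrected energy: eight pairs out of ten stay within 0.2 kcal/mol; the ranking is kept in 183 of 191 ranked pairs; single reaction energies are shifted at least twice as much, 4.1 kcal/mol against 0.1 kcal/mol in the median; the accuracy of the harmonic treatment is not what these counts test. Held against that rule, this pair's difference changes by 0.1 kcal/mol, within the rule's 0.2 kcal/mol; in electronic energy as in the zero-point-corrected energy, the lower reaction energy belongs to the formyl member.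

How often such an estimate holds was counted on some computed cases of the class; for further cases it may hold less often.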